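I look at the groups on the reacting atoms in `C/[CH:2]=[N:9]\[C:4](C)=[C:3](\C)N>>C[CH:2]1[N:9]=[C:4](C)[C:3]1(C)N`. C2 carries a methyl group and one hydrogen. C3 carries a methyl group and an amino group. C4 carries a methyl group. N9 carries no group and sits between C2 and C4. So the chain runs C2, N9, C4, C3, and C2 and C3 are its two ends.

Now the changes. C3-C2 forms. C4-C3 drops to a single bond. C4-N9 rises to a double bond. C2-N9 drops to a single bond. One bond forms and none breaks. The chain closes to a ring of four atoms. I fix that and go on.

The forecaster reasoned that the two pi bonds would reorganize into one new sigma bond and one shifted pi bond. It reasoned that the closure would pass through one transition state in a single stage. The forecaster thought that closing an open chain into a four-membered ring would be strongly uphill. An uphill step of this kind should have a late transition state. The ring should be nearly formed at the saddle point. The forecaster thought the amino group on C3 should lower the barrier. The forecaster thought the methyl groups would push it back up. It judged that the balance of the two would give the height of the barrier.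

Now I turn to the calculation and walk the path from the reactant end. What follows is electronic energy at B3LYP-D3(BJ)/def2-SVP in the gas phase wherever nothing else is named, with each barrier counted from the minimum at the reactant end of the path. By bond order is meant the Wiberg bond order in the IAO basis.

I watch C3-C2, the bond that has to form. At 1% of the stretch of the path in which the bonds change the electronic energy at B3LYP-D3(BJ)/def2-SVP in the gas phase is 29.0 kcal/mol above the minimum at the reactant end of the path, with C3-C2 at 2.67 Å (bond order 0.09).

Where does the transition state lie? The transition state comes at 49% of the stretch of the path in which the bonds change. As for its position, the blind forecast that the transition state would be late does not hold: judged by how far the bond changes have come, the transition state is central.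

How high is the climb? The calculation gives a barrier of 48.4 kcal/mol in electronic energy above the minimum at the reactant end of the path at B3LYP-D3(BJ)/def2-SVP in the gas phase. Beside it I set a barrier of 49.5 kcal/mol in electronic energy above the minimum at the reactant end of the path at ωB97M-V/def2-TZVP//B3LYP-D3(BJ)/def2-SVP in the gas phase. The blind forecast of 40.0 kcal/mol for the barrier in electronic energy above the minimum at the reactant end of the path at B3LYP-D3(BJ)/def2-SVP in the gas phase came out 8.4 kcal/mol too low.

How many stages does the path have? The blind forecast that the path would run in one stage holds: the path has a single stage.

I check C3-C2 once more. At 97% of the stretch of the path in which the bonds change the electronic energy at B3LYP-D3(BJ)/def2-SVP in the gas phase is 25.3 kcal/mol above the minimum at the reactant end of the path, with C3-C2 at 1.76 Å (bond order 0.87). The point at 97% of that stretch is not the path's end: its energy stands 19.1 kcal/mol above the minimum at the product end of the path. I end with a reaction energy of 6.2 kcal/mol in electronic energy between the minima at the two ends of the path at B3LYP-D3(BJ)/def2-SVP in the gas phase.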